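The forecaster thought at once of a four-centre fragmentation, with a vinyl carbon handed from nitrogen to oxygen. Let us put the structures on the board ourselves. The reactant is `C=[CH:2][NH:8][C:5](=O)[O:3]N`. The products are `O=[C:5]=[NH:8]` and `C=[CH:2][O:3]N`. In the reactant C2 is bonded to N8, N8 to C5, and C5 to O3. In the products C2 is bonded to O3, and N8 and C5 remain joined in the other molecule. So N8-C2 breaks, C5-O3 breaks, and C2-O3 forms. The four reacting atoms, C2, N8, C5 and O3, make up a ring of four at the saddle point.

Now the forecaster's reasoning. The forecaster argued that a four-membered cyclic array would offer no good orbital overlap for such a shift. It reasoned that the migrating carbon would have to keep partial bonds to two atoms on the same face. It thought that the rest of the vinyl group could not help, since the bonding change should be localised at the migrating carbon itself. The forecaster held, mistakenly, that the delocalisation of the nitrogen lone pair into the carbonyl group would have to be given up as well, when in fact N8-C5 gains π bonding and becomes a double bond in the product. It thought that the aminooxy group might weaken the bond from the carbonyl carbon to oxygen somewhat, but that this would not relieve the forbidden character. From all this the forecaster expected a high barrier. The forecaster reasoned that the old bonds would be stretched before the new one is tight, so it guessed a long forming bond and a stretched breaking bond to oxygen. On the look of the transition state its guess was central.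

We turn to the saddle point that the calculation gives. In geometry it has lengths of 1.72 Å for C2-O3 and 1.91 Å for N8-C2 and 1.59 Å for C5-O3 at the transition state. For what the bonds are worth we need a convention: the bond orders are of Wiberg's kind, in the IAO basis and the charges are IAO charges, at B3LYP-D3(BJ)/def2-SVP on the data set's geometries. The calculation gives C2-O3 with a bond order of 0.54 at the transition state and N8-C2 with a bond order of 0.46. Next to them stand C5-O3 with a bond order of 0.62 and N8-C5 with a bond order of 1.50. On how far each has come: C2-O3 has made 51% of its change in bond order, and N8-C2 has made 59% of its change in bond order. For the other breaking bond, C5-O3 has made 36% of its change in bond order. Of the two breaking bonds we can say this: at the transition state, N8-C2 is further along than C5-O3. Over the whole set, the three forming and breaking bonds have made 49% of their change in bond order on average at the transition state. The charges around the ring come out as a charge of 0.12 e on C2, a charge of -0.46 e on N8 and a charge of 0.53 e on C5. The fourth ring atom carries a charge of -0.21 e on O3.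

How high does this saddle point stand? A word on bookkeeping: barriers are counted from the reactant as the data set optimised it on its own; unless something else is named they are given in electronic energy, in the gas phase, at B3LYP-D3/TZVP. The energies are the RGD1 data set's own, at B3LYP-D3/TZVP; the set assigned the saddle point to this reaction with a trained classifier and reports no path followed from it at a DFT level; bond orders and charges are ours, at B3LYP-D3(BJ)/def2-SVP on the data set's geometries. For the forward direction the calculation gives an 80.3 kcal/mol barrier in electronic energy at B3LYP-D3/TZVP in the gas phase (above the reactant as the data set optimised it on its own). Between the two sides it gives a reaction energy of 22.7 kcal/mol in electronic energy at B3LYP-D3/TZVP in the gas phase (between the molecules of the two sides, each as the data set optimised it on its own). For the way back it gives a reverse barrier of 57.6 kcal/mol in electronic energy at B3LYP-D3/TZVP in the gas phase (above the separate products, each as the data set optimised it on its own).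

Now we go through the guesses one at a time. On the look of the saddle point: the blind forecast that the transition state would be central holds: the transition state is central. On the new bond to oxygen: the blind forecast of 1.95 Å for C2-O3 at the transition state came out 0.23 Å too long. On the bond from the carbonyl carbon to oxygen: the forecast of 1.85 Å for C5-O3 came out 0.26 Å too long. On the height: the blind forecast of 58.0 kcal/mol for the barrier in electronic energy at B3LYP-D3/TZVP in the gas phase (above the reactant as the data set optimised it on its own) came out 22.3 kcal/mol too low.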